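What could the forecaster see, and what was hidden? It had the drawn reaction `C#CC[CH2:5][NH:7][CH:2]=O>>[H]/[N:7]=[CH:5]\CC#C.O=[CH2:2]`, the list of changing bonds, the level and the medium. It had no number from the calculation.

The drawing itself says this much. In the reactant `C#CC[CH2:5][NH:7][CH:2]=O`, H5 is bonded to C5, C5 to N7, and N7 to the formyl carbon C2. In the products `[H]/[N:7]=[CH:5]\CC#C` and `[CH2:2]=O`, the former H5 is bonded to C2. Between the two pictures C2-H5 forms, C5-H5 breaks and C2-N7 breaks. The reacting atoms H5, C5, N7 and C2 make a ring of four atoms.

How did the forecaster get from there to a height? The forecaster reasoned that a hydrogen shift inside so small a ring should be costly, since the hydrogen would have to bridge two carbons held at an awkward angle. It reasoned that the conjugation of the amide would be given up at the saddle point. The forecaster judged that the propargyl chain would offer hardly any help. From these grounds a high barrier was expected.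

And the look of the saddle point? The forecaster argued that trading an amide linkage for an imine and an aldehyde should place the products above the reactant in enthalpy, so that the transition state would be late. H5 was therefore expected to sit closer to C2 than to C5.

What has to be known first is where the atoms stand. In the reactant the calculation gives a C5-H5 distance of 1.09 Å in the reactant as the data set optimised it and a C2-N7 distance of 1.35 Å. At the saddle point it gives 1.27 Å for C2-H5 and 1.58 Å for C5-H5 and 1.73 Å for C2-N7 at the transition state. The mode that goes with it is a single imaginary frequency of 1144i cm-1.

Lengths alone do not say how much bonding remains, and for that a definition is needed: the bond orders are of Wiberg's kind, in the IAO basis and the charges are IAO charges, at B3LYP-D3(BJ)/def2-SVP on the data set's geometries. On how far each has come: C2-H5 stands at 63% of its change in bond order at the transition state, and C5-H5 stands at 74% of its change in bond order. For the amide bond, C2-N7 stands at 56% of its change in bond order. The calculation also gives N7-C5 with a bond order of 1.34. As an overall figure, on average the three forming and breaking bonds stand at 64% of their change in bond order.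

How high does all this stand? A convention comes before any energy: the level is ωB97X-D3/def2-TZVP in the gas phase and the energies are given in enthalpy, unless something else is named; a barrier is counted from the reactant as the data set optimised it. The energies at ωB97X-D3/def2-TZVP are those of the data set of Grambow, Pattanaik and Green; the set checked that the motion of the imaginary mode fits the bonds that change and reports no path followed down from the saddle point; bond orders, charges and any energy named at B3LYP-D3(BJ)/def2-SVP are ours, on the data set's geometries. The calculation gives a barrier of 86.5 kcal/mol in enthalpy at ωB97X-D3/def2-TZVP in the gas phase (above the reactant as the data set optimised it). Between the two sides it gives a reaction energy of 37.1 kcal/mol in enthalpy at ωB97X-D3/def2-TZVP in the gas phase (between the two sides as the data set optimised them). For the way back it gives a reverse barrier of 49.4 kcal/mol in enthalpy at ωB97X-D3/def2-TZVP in the gas phase (above the products as the data set optimised them together, as one complex).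

Now the guesses, one by one. On the height: the blind forecast of 65.0 kcal/mol for the barrier in enthalpy at ωB97X-D3/def2-TZVP in the gas phase (above the reactant as the data set optimised it) came out 21.5 kcal/mol too low. On the position of the saddle point: the blind forecast that the transition state would be late holds: the saddle point is late. On the new bond to hydrogen: the blind forecast of 1.35 Å for C2-H5 at the transition state came out 0.08 Å too long, which counts as a hit. On the old one: the forecast of 1.45 Å for C5-H5 came out 0.13 Å too short, which counts as a hit.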